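The drawn structures come first: `Cc1sc2C(=N[C@H]([C:1]#[CH:5])Cc2c1)N.C1CCCCC1[N:9]=[N+:4]=[N-:6]>>c12sc(C)cc1C[C@@H]([c:1]1[n:9]([n:4][n:6][cH:5]1)C1CCCCC1)N=C2N`. In kind, the step is a cycloaddition of an azide to a terminal alkyne that gives the 1,5-triazole. In the substrate, a six-membered ring is fused to a thiophene that bears a methyl group. That six-membered ring holds a nitrogen double-bonded to a carbon with an amino group. The alkyne stands on the ring carbon next to this nitrogen: C1 is the inner alkyne carbon and C5 the terminal one, which bears the hydrogen. In the cyclohexyl azide, N9 bears the cyclohexyl ring, N4 is the central nitrogen and N6 the terminal one. Two bonds form, C5-N6 and C1-N9. The product holds a five-membered ring of two carbons and three nitrogens.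

The forecaster was given the structures, the changing bonds, the method and the questions, but no number. The forecaster judged the alkyne unactivated apart from a mild inductive pull from the neighbouring imine-type nitrogen. It expected no significant electronic lowering of the barrier. The forecaster reasoned that both partners would have to bend substantially. The azide would lose its linearity and the alkyne would bend at both carbons. The forecaster expected that distortion cost to dominate. It thought that contact between the amino group and the azide would stabilise the reactant side. That stabilisation should be partly retained at the transition state, but repulsion between the cyclohexyl group and the ring substituent should offset some of the gain.

The forecaster reasoned that the transition state would be concerted but asynchronous. It expected C5-N6 to run ahead since N6 and C5 should both be unhindered. It expected C1-N9 to lag under the repulsion between the two substituted centres. The forecaster argued that N9 would carry less of the dipole's terminal reactivity in this orientation, and that this would reinforce the same asynchrony.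

OrbMol v2 (a neural network potential) provided both energies and geometries. The potential approximates ωB97M-V with def2-TZVPD. Geometries and energies both carry a correction from a small network trained on related steps at the potential's target DFT level. Barriers count from the complex of both partners, as gas-phase electronic energy. For the overall change the calculation shows a -64.5 kcal/mol reaction energy, between the minima at either end. The climb comes out as a barrier of 26.0 kcal/mol. The blind guess of 25.0 kcal/mol for the barrier proved 1.0 kcal/mol too low. The start is one located arrangement of the partners, in one conformer, which need not be the lowest.

The charges and the Wiberg bond orders stem from GFN2-xTB. The two forming bonds carry a bond order of 0.33 for C5-N6 at the saddle point and a bond order of 0.23 for C1-N9. Within the reacting alkyne and azide units the computed structure has a bond order of 2.55 for C5-C1, a bond order of 1.50 for N9-N4 and a bond order of 2.00 for N4-N6. On charge, the substrate has given up electron density at the transition state, and the cyclohexyl azide has taken up electron density at the transition state.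

Now the lengths. The other side of the step has C5-N6 measuring 1.35 Å at the product end of the path and C1-N9 at 1.36 Å at the end of the path. The saddle point has C5-N6 measuring 2.02 Å. The forecast of 2.05 Å for C5-N6 turned out 0.03 Å too long. C1-N9 at the transition state, 2.23 Å, is longer than C5-N6, 2.02 Å. The blind forecast of 2.33 Å for C1-N9 at the saddle point ended up 0.10 Å too long.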